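`O=[C:3]1[CH:6]=[C:1](C(F)(F)F)[C@H:2]1c1ccco1`

The trifluoromethyl group sits on C1 and a furyl group, attached through the furan carbon next to the furan oxygen, sits on C2. These two carbons are neighbours, so the two groups stand on adjacent atoms. C2 also bears one hydrogen and is the stereogenic centre of the reactant, `O=[C:3]1[CH:6]=[C:1](C(F)(F)F)[C@H:2]1c1ccco1`. The molecule is a carbocyclic ketone with a four-membered ring and one ring double bond. Read around the ring, the atoms run C3, C6, C1, C2 and back to C3. C3 is the carbonyl carbon, C6 bears one hydrogen, and the ring double bond lies between C6 and C1. The single bond between C3 and C2 joins the carbonyl carbon directly to the carbon that bears the furyl group.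

In this step the ring opens: C3-C2 breaks, C3-C6 rises to a double bond, C1-C2 rises to a double bond, and C6-C1 drops to a single bond. Nothing adds to the molecule and nothing leaves it, and the product, `O=[C:3]=[CH:6]/[C:1](C(F)(F)F)=[CH:2]/c1ccco1`, is an isomer of the reactant. It is an open chain of four carbons in the order C3, C6, C1, C2. C3 stands at one end of the chain with two double bonds, one to oxygen and one to C6, and C6 keeps its hydrogen. The trifluoromethyl group remains on C1, which carries no hydrogen. The furyl group remains on C2, at the other end of the chain, beside the hydrogen of that carbon. The two groups therefore end on the two carbons of the new carbon-carbon double bond, and the product is drawn as one defined isomer about that bond. The furan ring is the same in both structures.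

As drawn, this reaction is an electrocyclic ring opening of a cyclobutenone to a vinylketene; a card of that class is counted over 45 such reactions that we have computed ourselves, each with a path that joins its two ends; all of them are computed here along the path that forms the new stereogenic double bond in the (Z) form, start from a cyclobutenone with a group at position 4, and have an aryl or hetaryl group as their varied group. At ωB97M-V/def2-TZVP//B3LYP-D3(BJ)/def2-SVP in the gas phase, all energies are electronic; a barrier counts from the minimum at the reactant end of the path. From 21.7 kcal/mol to 32.7 kcal/mol run the middle eight tenths of the card's barriers; the median of all is 26.0 kcal/mol. As an estimate for a member left out, the median of the others has a mean absolute error of 3.2 kcal/mol; for 42% of the members it lies within two kcal/mol. This reaction's own estimate, made without it, is 26.0 kcal/mol. Calculated, the barrier is 24.0 kcal/mol. That lies inside the span of the card's middle eight tenths. The estimate came out 2.0 kcal/mol too high, a miss smaller than the card's mean error of 3.2 kcal/mol. At the saddle point, for C3-C2 eight of ten of the card's reactions have 2.09 Å to 2.17 Å, the card estimates 2.13 Å, and the calculation gives 2.09 Å. By how far its bonds have changed, this is a central transition state.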